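The bond to make and the bond to break can be read straight from `CC[C:7](=[O:9])/[CH:5]=[C:1](/C)[O:3][C:8](=O)c1ccccn1>>CC/[C:7]([O:9][C:8](=O)c1ccccn1)=[CH:5]/[C:1](C)=[O:3]`: O9-C8 forms and O3-C8 breaks. As drawn, from left to right, this step is a 1,5-shift of an acyl group between the two oxygens of an enol ester of a 1,3-dicarbonyl compound.

The backbone of the reactant is a six-carbon chain: an ethyl group on C7, then C5, then C1, which carries a methyl group. C7 is a ketone carbon, double-bonded to O9 and joined to the ethyl group and to C5. C5 carries one hydrogen and is double-bonded to C1. C1 carries the methyl group and O3, and O3 is the enol oxygen, single-bonded to C1 and to C8. C8 is the ester carbon: it has its own doubly bonded oxygen, which bears no label, and it is joined to a pyridine ring through the ring carbon next to the nitrogen. As drawn, O3 and C7 stand on the same side of the C5-C1 double bond, with the methyl group on the opposite side. Three carbons, C7, C5 and C1, link O9 to O3.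

C8 leaves O3 and goes to O9, keeping its pyridine ring and its doubly bonded oxygen. Four backbone bonds change in the same step: C7-C5 rises to a double bond, C5-C1 drops to a single bond, C1-O3 rises to a double bond and O9-C7 drops to a single bond. The bonds to hydrogen stay as drawn.

The product, `CC/[C:7](=[CH:5]/[C:1](C)=[O:3])[O:9][C:8](=O)c1ccccn1`, has a new ketone at C1, which bears the methyl group and O3. C7 now bears the ethyl group and the ester oxygen O9, and it is double-bonded to C5. As drawn, O9 and C1 stand on the same side of the C7-C5 double bond.

Counted from the reactant at its lowest located minimum; in this class one molecule passes through the saddle point; all at B3LYP-D3(BJ)/def2-SVP in the gas phase, the geometries and harmonic frequencies too. Added here is the change in zero-point energy, the energy that a molecule's vibrations keep even at absolute zero. The barrier goes from 13.9 kcal/mol in electronic energy to 13.2 kcal/mol with zero-point energy: by -0.7 kcal/mol. 213 reactions counted for the class: a median correction of -0.5 kcal/mol, four in five between -0.9 kcal/mol and -0.3 kcal/mol. Among these reactions a correction of -0.5 kcal/mol brought the electronic barrier to the one with zero-point energy, within a margin of 0.4 kcal/mol, in at least four cases in five. 13.9 kcal/mol less 0.5 kcal/mol leaves 13.4 kcal/mol; computed: 13.2 kcal/mol; the gap, 0.2 kcal/mol, lies inside the margin.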